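Let us look at what sits on the reacting atoms in `O=c1o[cH:8][cH:3][cH:9][cH:2]1.c1ccc(C[CH:6]=[CH2:4])cc1>>O=C1O[C@@H:8]2[CH:3]=[CH:9][C@H:2]1[CH2:4][C@@H:6]2Cc1ccccc1`. In the ring on the left, C8 carries the ring oxygen and C2 stands next to the carbonyl carbon, with C3 and C9 between them. On the alkene, C4 is a bare methylene end and C6 carries the benzyl group. The step drawn here, read from left to right, is a Diels-Alder reaction of a 2-pyrone with an alkene. Two bonds form, C2-C4 and C8-C6. C9-C3 rises to a double bond, while C4-C6, C3-C8 and C2-C9 drop to single bonds.

Now we ask what one would expect from these structures alone. The forecaster reasoned that nothing would break in this step, and it expected a single stage through one transition state with no intermediate. The forecaster thought that the oxygen on C8 would push density into the diene, and that the carbonyl next to C2 would pull it out. It mistook C2 for the electron-poorer end of the diene, which is in fact C8; on that premise it reasoned that the exposed methylene end C4 would be the better match for C2, and it expected C2-C4 to run ahead of C8-C6. The benzyl group on C6 should keep that second contact open for longer, so C8-C6 should trail. The forecaster argued that a stabilized ring and a simple unactivated alkene would leave a wide gap between the frontier orbitals, and it expected the barrier to answer to that gap. It expected the transition state to sit near the middle of the path.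

With all that on the board, we walk the path from the reactant end. Energies are given in electronic energy at B3LYP-D3(BJ)/def2-SVP in the gas phase and a barrier is counted from the complex of the two partners, unless something else is named. Charges are IAO charges and bond orders are Wiberg bond orders in the IAO basis. We mark the contacts C2-C4 and C8-C6 in coloured chalk: 1% into the stretch of the path in which the bonds change, the electronic energy at B3LYP-D3(BJ)/def2-SVP in the gas phase stands at 10.0 kcal/mol above the complex of the two partners; C2-C4 is 2.67 Å long (bond order 0.05), C8-C6 is 2.68 Å long (0.05).

Where does the transition state lie? The transition state comes at 47% of the stretch of the path in which the bonds change. Turning to its position, the blind forecast that the transition state would be central does not hold: judged by how far the bond changes have come at the transition state, 39% on average (under 40% early, over 60% late), the transition state is early; the per cent of the stretch says where it lies on the way, which is another measure. How long are C2-C4 and C8-C6 at the transition state? 47% into the stretch of the path in which the bonds change, the electronic energy at B3LYP-D3(BJ)/def2-SVP in the gas phase stands at 23.5 kcal/mol above the complex of the two partners; C2-C4 is 2.22 Å long (bond order 0.38), C8-C6 is 2.20 Å long (0.39).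

How high is that saddle? We get a 26.5 kcal/mol barrier at ωB97M-V/def2-TZVP//B3LYP-D3(BJ)/def2-SVP in the gas phase, in electronic energy, above the complex of the two partners. Next comes a 23.5 kcal/mol barrier at B3LYP-D3(BJ)/def2-SVP in the gas phase, in electronic energy, above the complex of the two partners. The blind forecast of 27.0 kcal/mol for the barrier in electronic energy above the complex of the two partners at B3LYP-D3(BJ)/def2-SVP in the gas phase came out 3.5 kcal/mol too high.

Do C2-C4 and C8-C6 change in sequence or at once? At the transition state, C8-C6 and C2-C4 are about equally far along. C2-C4 reaches half of its change at 54% of the stretch of the path in which the bonds change, and C8-C6 reaches half of its change at 54% of that stretch. The blind forecast that C2-C4 would change before C8-C6 along the path stays open: the calculation does not settle it. As for the form of the whole path, the forecast that the path would run in one stage holds: along the path the bonds change in one stage.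

Back at the board, we mark C2-C4 and C8-C6 once more: 95% into the stretch of the path in which the bonds change, the electronic energy at B3LYP-D3(BJ)/def2-SVP in the gas phase stands at 9.4 kcal/mol below the complex of the two partners; C2-C4 is 1.75 Å long (bond order 0.88), C8-C6 is 1.68 Å long (0.91). From the point at 95% of that stretch the energy has 11.0 kcal/mol yet to fall to the minimum at the product end of the path. The calculation gives a reaction energy of -20.4 kcal/mol at B3LYP-D3(BJ)/def2-SVP in the gas phase, in electronic energy, between the minima at the two ends of the path.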